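Read the structures first: `C[C:4]1=[N+:6]([O-:9])CCC1.C[C:5](CO)=[CH2:2]>>C[C@@:4]12CCC[N:6]1[O:9][CH2:2][C@@:5]2(C)CO`. On the left, C4 carries a methyl group and belongs to a five-membered ring, where it is double-bonded to the positively charged N6. N6 in turn bears O9 with its negative charge. In the partner, C5 carries a methyl group and a hydroxymethyl group, and C2 is the methylene end of the double bond to C5. Two bonds form, C4-C5 and O9-C2, while C4-N6 and C5-C2 drop to single bonds. The new ring holds C4, N6, O9, C2 and C5, and neither C4 nor C5 keeps a hydrogen in the product.

The step drawn here, read from left to right, is a 1,3-dipolar cycloaddition of a nitrone to an alkene.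

The forecaster expected a clearly downhill step, with two pi bonds exchanged for two sigma bonds. The forecaster reasoned that a new bond between two carbons that each become quaternary would raise the barrier. It expected the adjacent fully substituted centres, one of them at the ring fusion, to make the reaction a bit less exothermic.

The saddle point discussed here is the endo one, and its reacting atoms form a ring of five. Unless the sentence names something else, read every energy as electronic energy at ωB97M-V/def2-TZVP on geometries from B3LYP-D3(BJ)/def2-SVP in the gas phase and every barrier as measured from the separated molecules. For the climb to this saddle point, the calculation gives a barrier of 21.6 kcal/mol above the separated molecules, in electronic energy at ωB97M-V/def2-TZVP//B3LYP-D3(BJ)/def2-SVP in the gas phase. The blind forecast of 21.0 kcal/mol for the barrier in electronic energy above the separated molecules at ωB97M-V/def2-TZVP//B3LYP-D3(BJ)/def2-SVP in the gas phase came out 0.6 kcal/mol too low, which counts as a hit.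

The same saddle point can be quoted in other kinds of energy. The first correction brings a barrier of 23.4 kcal/mol above the separated molecules, in electronic energy with zero-point energy at ωB97M-V/def2-TZVP//B3LYP-D3(BJ)/def2-SVP in the gas phase. Next comes a barrier of 22.5 kcal/mol above the separated molecules, in enthalpy at ωB97M-V/def2-TZVP//B3LYP-D3(BJ)/def2-SVP in the gas phase. Passing to free energy brings a barrier of 37.5 kcal/mol above the separated molecules, in free energy (harmonic, 1 atm) at ωB97M-V/def2-TZVP//B3LYP-D3(BJ)/def2-SVP in the gas phase. The low-mode treatment then gives a barrier of 37.8 kcal/mol above the separated molecules, in free energy (low modes after Grimme, 1 atm) at ωB97M-V/def2-TZVP//B3LYP-D3(BJ)/def2-SVP in the gas phase.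

The standard state of a free energy for a dissolved species is a concentration of unit molarity. On that footing the calculation reports a barrier of 35.6 kcal/mol above the separated molecules, in free energy (harmonic, 1 M) at ωB97M-V/def2-TZVP//B3LYP-D3(BJ)/def2-SVP in the gas phase. The low-mode counterpart is a barrier of 35.9 kcal/mol above the separated molecules, in free energy (low modes after Grimme, 1 M) at ωB97M-V/def2-TZVP//B3LYP-D3(BJ)/def2-SVP in the gas phase.

From the complex the computed climb is a barrier of 27.6 kcal/mol above the complex of the two partners, in electronic energy at ωB97M-V/def2-TZVP//B3LYP-D3(BJ)/def2-SVP in the gas phase. The free-energy count from that zero yields a barrier of 32.2 kcal/mol above the complex of the two partners, in free energy (harmonic, 1 M) at ωB97M-V/def2-TZVP//B3LYP-D3(BJ)/def2-SVP in the gas phase. Counted from the complex of the two partners the barrier in electronic energy at B3LYP-D3(BJ)/def2-SVP in the gas phase is 8.8 kcal/mol higher than counted from the separated molecules. The depth of the complex is no sharp number here: in a double-zeta basis close partners borrow each other's basis functions, and that lowers both the complex and the transition state by a few kcal/mol against the separated molecules.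

What remains is where the step leads. The step closes with a reaction energy that comes to -29.7 kcal/mol between the separate, relaxed molecules of the two sides, in electronic energy at ωB97M-V/def2-TZVP//B3LYP-D3(BJ)/def2-SVP in the gas phase. The blind forecast of -24.0 kcal/mol for the reaction energy in electronic energy between the separate, relaxed molecules of the two sides at ωB97M-V/def2-TZVP//B3LYP-D3(BJ)/def2-SVP in the gas phase came out 5.7 kcal/mol too high. The path spans a reaction energy that comes to -21.7 kcal/mol between the minima at the two ends of the path, in electronic energy at ωB97M-V/def2-TZVP//B3LYP-D3(BJ)/def2-SVP in the gas phase. The same path shows a reaction energy that comes to -14.9 kcal/mol between the minima at the two ends of the path, in electronic energy at B3LYP-D3(BJ)/def2-SVP in the gas phase.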